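`Br[C:1]#[N+:6][O-:5].FC(F)(F)[N:8]=[CH2:4]`

Before any numbers, I look at what sits where. Bromine is on C1, the carbon of the nitrile oxide, with N6 next to it and O5 at the other end; N6 carries the positive formal charge and O5 the negative one. On the imine, the trifluoromethyl group is on N8, while C4 is a bare methylene end. Drawn out, the reaction is `Br[C:1]#[N+:6][O-:5].FC(F)(F)[N:8]=[CH2:4]>>FC(F)(F)[N:8]1[C:1](Br)=[N:6][O:5][CH2:4]1`.

As drawn, from left to right, this step is a 1,3-dipolar cycloaddition of a nitrile oxide to an imine.

Two bonds form, C1-N8 and O5-C4, while C1-N6 goes from a triple to a double bond and N8-C4 drops to a single bond. What comes out is a five-membered ring with bromine on carbon and the trifluoromethyl group on nitrogen.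

What I want from the calculation is a barrier, and that one word hides some choices. How high is the saddle point between these structures? From which starting point is it counted? What happens to the number when the method changes?

To fix terms, what follows is electronic energy at ωB97M-V/def2-TZVP on geometries from B3LYP-D3(BJ)/def2-SVP in the gas phase wherever nothing else is named, with each barrier counted from the separated molecules. The calculation puts this step at a barrier in electronic energy above the separated molecules at ωB97M-V/def2-TZVP//B3LYP-D3(BJ)/def2-SVP in the gas phase that comes to 8.5 kcal/mol.

The two partners also form a complex, and that gives a second place to start counting. From there, the same saddle point carries a barrier in electronic energy above the complex of the two partners at ωB97M-V/def2-TZVP//B3LYP-D3(BJ)/def2-SVP in the gas phase that comes to 14.0 kcal/mol.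

The geometry optimisation has its own gap between these two starting points. Counted from the complex of the two partners the barrier in electronic energy at B3LYP-D3(BJ)/def2-SVP in the gas phase is 6.8 kcal/mol higher than counted from the separated molecules. Keep basis-set superposition in mind: with a double-zeta basis, partners that sit close use each other's basis functions, so the complex and the saddle point both come out a few kcal/mol too low relative to the separated molecules.

Now keep the structures as they are and change only the method. How much does the answer move? The barrier in electronic energy above the separated molecules in the gas phase, always with the saddle point and the minima on both sides as optimised at B3LYP-D3(BJ)/def2-SVP, comes to 5.3 kcal/mol at B3LYP-D3(BJ)/def2-SVP, 11.6 kcal/mol at M06-2X/def2-TZVP, 7.5 kcal/mol at PBE0-D3(BJ)/def2-TZVP and 8.5 kcal/mol at ωB97M-V/def2-TZVP.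

Take the shifts one at a time, each against the method that built the geometries. Set against B3LYP-D3(BJ)/def2-SVP, M06-2X/def2-TZVP//B3LYP-D3(BJ)/def2-SVP raises the barrier, counted from the separated molecules, by 6.3 kcal/mol, both in electronic energy in the gas phase. Set against B3LYP-D3(BJ)/def2-SVP, PBE0-D3(BJ)/def2-TZVP//B3LYP-D3(BJ)/def2-SVP raises the barrier, counted from the separated molecules, by 2.2 kcal/mol, both in electronic energy in the gas phase.

Where does the step lead once the ring has closed? The ring closure comes with a reaction energy in electronic energy between the minima at the two ends of the path at B3LYP-D3(BJ)/def2-SVP in the gas phase that comes to -35.4 kcal/mol. The same path shows a reaction energy in electronic energy between the minima at the two ends of the path at ωB97M-V/def2-TZVP//B3LYP-D3(BJ)/def2-SVP in the gas phase that comes to -42.4 kcal/mol.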